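Do the two new ring bonds of this step form in unison, or does one of them run ahead of the other?

The step as drawn is `O=[C:1]=[C:7](F)F.COC(=O)O[C:2]#[C:6]C(F)(F)F>>COC(=O)O[C:2]1=[C:6](C(F)(F)F)[C:7](F)(F)[C:1]1=O`. The step drawn here, read from left to right, is a [2+2] cycloaddition of a ketene with an alkyne to a cyclobutenone. Partner A is `O=[C:1]=[C:7](F)F`, which bears C1 and C7, and partner B is `COC(=O)O[C:2]#[C:6]C(F)(F)F`, which bears C2 and C6.

Two bonds form, C7-C6 and C1-C2. The drawn product holds a ring of four carbon atoms. C7-C1 drops to a single bond, and C2-C6 drops to a double bond. In partner A, C1 is the carbonyl carbon and C7 bears the two fluorine atoms. In partner B, C2 bears the carbonate oxygen and C6 bears the trifluoromethyl group. Does C1 meet C2 on the same schedule as C7 meets C6?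

Here, by bond order is meant the Wiberg bond order in the IAO basis, by charge the IAO charge, at B3LYP-D3(BJ)/def2-SVP. How long are the two forming bonds once the system reaches the saddle point, and how far has each come? The optimised transition state has C7-C6 at 2.83 Å and C1-C2 at 2.01 Å at the transition state. The ring closes with a C7-C6 distance of 1.52 Å at the product end of the path and a C1-C2 distance of 1.51 Å. In the calculation, the bond order of C1-C2 at the transition state, 0.30, is larger than that of C7-C6, 0.09. C1-C2 has covered 31% of the way to its product bond order at the transition state, and C7-C6 has covered 9% of the way to its product bond order. Along the path C7-C6 lags behind C1-C2. The path runs in two stages through a single transition state, with no minimum between them. The two drawn multiple bonds stand at a C7-C1 bond order of 1.46 at the transition state and a C2-C6 bond order of 2.34. The two forming bonds have made 20% of their change in bond order on average. This is an early transition state.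

Which partner gives electrons to the other? Two orbital pairings are open between the partners. Of these, the gap from the HOMO of partner A to the LUMO of partner B at B3LYP-D3(BJ)/def2-SVP, 6.1 eV, is larger than the gap from the HOMO of partner B to the LUMO of partner A at B3LYP-D3(BJ)/def2-SVP, 5.3 eV. As for the charge, partner B has given up 0.11 e of charge at the transition state, and partner A has taken up 0.11 e of charge at the transition state.

What does it cost to bend each partner into shape? The setting, unless another is named: electronic energy, M06-2X/def2-TZVP//B3LYP-D3(BJ)/def2-SVP, the gas phase, with a barrier measured from the separated molecules. For the bending, the electronic distortion energy of partner A at B3LYP-D3(BJ)/def2-SVP in the gas phase, 11.9 kcal/mol, is larger than that of partner B, 4.8 kcal/mol. Once bent, the partners meet with an electronic interaction energy of -8.9 kcal/mol between the two distorted partners at the transition state at B3LYP-D3(BJ)/def2-SVP in the gas phase.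

How high is the barrier? The computed climb comes out as a 14.0 kcal/mol barrier above the separated molecules, in electronic energy at M06-2X/def2-TZVP//B3LYP-D3(BJ)/def2-SVP in the gas phase.

And where does the step end? The path closes with a -78.0 kcal/mol reaction energy between the separate, relaxed molecules of the two sides, in electronic energy at M06-2X/def2-TZVP//B3LYP-D3(BJ)/def2-SVP in the gas phase.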